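The forecaster thought of a ring closure on seeing the structures of this reaction: `CC[N+:5](=[CH2:4])[O-:2].CC[C:1](C)=[CH2:3]>>CC[N:5]1[CH2:4][C@@:1](C)(CC)[CH2:3][O:2]1`. As drawn, from left to right, this step is a 1,3-dipolar cycloaddition of a nitrone to an alkene. Partner A is `[CH2:4]=[N+:5]([O-:2])CC`, which bears O2, C4 and N5, and partner B is `[CH2:3]=[C:1](C)CC`, which bears C1 and C3.

What can be read off the drawing? Partner A ends in C4, a methylene carbon on N5, and N5 also carries O2 and an ethyl group. Partner B has C3 as a methylene end doubly bonded to C1, and C1 carries a methyl group and an ethyl group. The bonds C4-C1 and O2-C3 form. C4-N5 drops to a single bond, and C1-C3 drops to a single bond. A five-membered ring closes through N5, C4, C1, C3 and O2.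

How high should the barrier be? The forecaster reasoned that partner A should be fairly reactive with its unsubstituted C4. It reasoned that partner B would bring only alkyl groups and no activating group to the electronic driving force. The forecaster also expected a further cost from bonding C4 to C1, since C1 would become quaternary in the ring. From these points the forecaster inferred a figure for the barrier.

How long should the two forming bonds be at the transition state? The forecaster reasoned that O2 should be able to approach the methylene carbon C3 fairly closely. It expected C4-C1 to stay long, since C1 would already carry two alkyl groups. The two lengths were thus expected to differ, with O2-C3 the closer contact and C4-C1 the longer one.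

Where on the path should the transition state lie? The forecaster judged that both distances would remain above single-bond length. It expected both partners to keep much of their double-bond character. It concluded that the transition state should be central on the path.

Now the height of the climb. The setting, unless another is named: electronic energy, ωB97M-V/def2-TZVP//B3LYP-D3(BJ)/def2-SVP, the gas phase, with a barrier measured from the separated molecules. Level after level on the same structures (the saddle point and the minima on both sides, from B3LYP-D3(BJ)/def2-SVP), the barrier in electronic energy above the separated molecules in the gas phase reads 11.5 kcal/mol at B3LYP-D3(BJ)/def2-SVP, 16.6 kcal/mol at B3LYP-D3(BJ)/def2-TZVP, 16.0 kcal/mol at M06-2X/6-311+G(d,p), 10.4 kcal/mol at PBE0-D3(BJ)/def2-SVP and 17.1 kcal/mol at ωB97M-V/def2-TZVP. The blind forecast of 20.5 kcal/mol for the barrier in electronic energy above the separated molecules at ωB97M-V/def2-TZVP//B3LYP-D3(BJ)/def2-SVP in the gas phase lies 3.4 kcal/mol over the calculated value.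

What happens to the energy over the whole step? In the calculation the two sides stand apart by a -30.5 kcal/mol reaction energy at ωB97M-V/def2-TZVP//B3LYP-D3(BJ)/def2-SVP in the gas phase, in electronic energy, between the separate, relaxed molecules of the two sides.

What does each partner pay to reach the saddle point? The electronic distortion energy of partner A at B3LYP-D3(BJ)/def2-SVP in the gas phase, 15.5 kcal/mol, is larger than that of partner B, 11.5 kcal/mol. On the same footing, the 15.5 kcal/mol of electronic energy to distort partner A, the 11.5 kcal/mol of electronic energy to distort partner B and the electronic interaction energy of -15.5 kcal/mol between them add up to the barrier of 11.5 kcal/mol in electronic energy above the separated molecules at B3LYP-D3(BJ)/def2-SVP in the gas phase.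

How far apart do the frontier orbitals of the two partners stand? Partner B brings the HOMO of partner B at -6.7 eV at B3LYP-D3(BJ)/def2-SVP, and partner A brings the LUMO of partner A at -0.7 eV at B3LYP-D3(BJ)/def2-SVP. The gap from the HOMO of partner B to the LUMO of partner A at B3LYP-D3(BJ)/def2-SVP, 6.0 eV, is smaller than the gap from the HOMO of partner A to the LUMO of partner B at B3LYP-D3(BJ)/def2-SVP, 6.6 eV.

What does a surrounding continuum do to the climb? At B3LYP-D3(BJ)/def2-SVP, in electronic energy, the SMD (solvation model based on density) continuum model of toluene in place of the gas phase raises the barrier, counted from the separated molecules, by 1.7 kcal/mol. Turning to the second continuum, at B3LYP-D3(BJ)/def2-SVP, in electronic energy, the SMD (solvation model based on density) continuum model of acetonitrile in place of the gas phase raises the barrier, counted from the separated molecules, by 2.4 kcal/mol.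

What lengths do the forming bonds take? The product end of the path carries a C4-C1 distance of 1.56 Å at the product end of the path, and the saddle point carries a C4-C1 distance of 2.15 Å at the transition state. The forecast of 2.40 Å for C4-C1 is 0.25 Å longer than the calculated value.

And on the oxygen side of the ring? The path closes with an O2-C3 distance of 1.43 Å at the product end of the path, and the optimised saddle point has an O2-C3 distance of 2.12 Å at the transition state. The forecast of 2.05 Å for O2-C3 is 0.07 Å shorter than the calculated value and counts as a hit.

Finally, how far has the whole change come at the saddle point? The charges are IAO charges and the bond orders are of Wiberg's kind, in the IAO basis, at B3LYP-D3(BJ)/def2-SVP. The new bonds show a C4-C1 bond order of 0.41 at the transition state and an O2-C3 bond order of 0.37. The bonds of the partners themselves show a C4-N5 bond order of 1.35, a C1-C3 bond order of 1.48 and an N5-O2 bond order of 1.22. C4-C1 stands at 42% of its change in bond order, and O2-C3 stands at 38% of its change in bond order. The two forming bonds have made 40% of their change in bond order on average. Along the path the bonds change in one stage. The blind forecast that the transition state would be central holds: this is a central transition state.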